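Look at the groups around the reacting atoms in this reaction, which you have here in one line: `C/[CH:6]=[N+:1](/C)[O-:4].C[C:7](C(F)(F)F)=[O:9]>>C[C@@H:6]1[N:1](C)[O:4][C@:7](C)(C(F)(F)F)[O:9]1`. As drawn, from left to right, this step is a 1,3-dipolar cycloaddition of a nitrone to a carbonyl group.

What do you see on the left? The nitrone has a carbon, C6, double-bonded to N1. N1 carries a formal positive charge and is bonded to O4, which carries a formal negative charge. C6 bears a methyl group and one hydrogen, and N1 bears a methyl group of its own. The other molecule is a ketone: its carbonyl carbon, C7, is double-bonded to O9 and bears a methyl group and a trifluoromethyl group.

And on the right? You have one neutral molecule, with a five-membered ring of two oxygens, one nitrogen and two carbons. Which bonds are new? Two bonds form: C6-O9 closes one end of the ring, and O4-C7 closes the other. What is gone? The double bond of the nitrone is gone: C6-N1 drops to a single bond. The carbonyl double bond is gone too: O9-C7 drops to a single bond. The formal charges on N1 and O4 have disappeared as well. C6 and C7 are now ring carbons with four different groups each, and the product is drawn with one definite configuration at both.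

Energies, geometries and harmonic frequencies alike come from B3LYP-D3(BJ)/def2-SVP, gas phase; the class is one in which two molecules become one; a reaction energy here is the product side's energy less the reactant side's, taken between the separate, relaxed molecules of the two sides. The correction of this step is +3.8 kcal/mol: its reaction energy is -21.7 kcal/mol in electronic energy and -17.9 kcal/mol with zero-point energy. Every vibration keeps some energy even at absolute zero, its zero-point energy; where two molecules join, part of their translation and rotation turns into new vibrations, which add to the product side's zero-point energy. For the 22,029 computed steps of whatever class in which two molecules become one, the largest with 28 non-hydrogen atoms, the corrections centre on a median of +4.5 kcal/mol, with four in five between +3.4 kcal/mol and +5.6 kcal/mol; a step of an unknown class can go by this: add 4.5 kcal/mol to its electronic reaction energy, give or take 1.1 kcal/mol. That margin comes from the classes counted, most of them cycloadditions, and holds less often outside them. Counting this class alone, 36 steps give a median correction of +3.9 kcal/mol, four in five between +3.4 kcal/mol and +4.5 kcal/mol; this step's own correction lies inside that range. The reaction energy with zero-point energy of a further step of this class is estimated by its electronic reaction energy plus 3.9 kcal/mol, the margin being 0.6 kcal/mol, that range's farthest reach from its median; both margins are on the correction between the two kinds of energy, neither on the level's own error. On this step, by the count of molecules alone, -21.7 kcal/mol plus 4.5 kcal/mol gives -17.2 kcal/mol, 0.7 kcal/mol from the computed -17.9 kcal/mol: inside the count's margin of 1.1 kcal/mol. With the class known, -21.7 kcal/mol plus 3.9 kcal/mol comes to -17.8 kcal/mol, which leaves 0.1 kcal/mol to the computed -17.9 kcal/mol, inside the class's margin of 0.6 kcal/mol; here the class's rule comes nearer.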